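Take the drawing first, `F/[CH:4]=[CH:8]/[CH:2]=[CH:3]/COC/[CH:9]=[CH:5]/F>>F[C@@H:4]1[CH:8]=[CH:2][C@@H:3]2COC[C@H:9]2[C@@H:5]1F`, and tell me what sits on the reacting atoms. A fluorine stands on C4 and another on C5. What about C3 and C9? Each carries a methylene group, and those two methylene groups are joined through one oxygen atom. C8 and C2 carry hydrogen and nothing else beyond the carbon chain.

Which bonds must change? Two bonds form, C4-C5 and C3-C9. C8-C2 rises to a double bond, while C4-C8, C2-C3 and C5-C9 each drops to a single bond. The drawn product has a six-membered carbon ring fused to a five-membered ring that holds the oxygen atom. As drawn, from left to right, this step is an intramolecular Diels-Alder reaction.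

Now to the calculation. The saddle point and the minima on both sides were optimised at B3LYP-D3(BJ)/def2-SVP, and each further level is a single point on those geometries. At the saddle point the ring fusion is trans. How high is the barrier, and how far does the number differ from level to level? Unless something else is named, barriers are counted from the reactant at its lowest located minimum and given in electronic energy, in the gas phase, at B3LYP-D3(BJ)/def2-SVP. The geometry's own level gives a barrier that comes to 27.2 kcal/mol above the reactant at its lowest located minimum, in electronic energy at B3LYP-D3(BJ)/def2-SVP in the gas phase.

What do you get from the single points? The first of them yields a barrier that comes to 32.0 kcal/mol above the reactant at its lowest located minimum, in electronic energy at B3LYP/def2-SVP//B3LYP-D3(BJ)/def2-SVP in the gas phase. The next one gives you a barrier that comes to 30.2 kcal/mol above the reactant at its lowest located minimum, in electronic energy at M06-2X/6-311+G(d,p)//B3LYP-D3(BJ)/def2-SVP in the gas phase. Then comes a barrier that comes to 26.7 kcal/mol above the reactant at its lowest located minimum, in electronic energy at PBE0-D3(BJ)/def2-TZVP//B3LYP-D3(BJ)/def2-SVP in the gas phase. The last level in the set yields a barrier that comes to 31.4 kcal/mol above the reactant at its lowest located minimum, in electronic energy at ωB97M-V/def2-TZVP//B3LYP-D3(BJ)/def2-SVP in the gas phase.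

And the product? Take the levels in the same order, beginning with the geometry's own, which gives a reaction energy of -31.7 kcal/mol between the reactant and the product, each at its lowest located minimum, in electronic energy at B3LYP-D3(BJ)/def2-SVP in the gas phase. The first single point yields a reaction energy of -28.2 kcal/mol between the reactant and the product, each at its lowest located minimum, in electronic energy at B3LYP/def2-SVP//B3LYP-D3(BJ)/def2-SVP in the gas phase. The next one gives you a reaction energy of -34.8 kcal/mol between the reactant and the product, each at its lowest located minimum, in electronic energy at M06-2X/6-311+G(d,p)//B3LYP-D3(BJ)/def2-SVP in the gas phase. Then comes a reaction energy of -37.2 kcal/mol between the reactant and the product, each at its lowest located minimum, in electronic energy at PBE0-D3(BJ)/def2-TZVP//B3LYP-D3(BJ)/def2-SVP in the gas phase. The last level yields a reaction energy of -36.5 kcal/mol between the reactant and the product, each at its lowest located minimum, in electronic energy at ωB97M-V/def2-TZVP//B3LYP-D3(BJ)/def2-SVP in the gas phase.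

What separates each barrier from the geometry's own value? Go through the levels once more. In electronic energy in the gas phase, the change from B3LYP-D3(BJ)/def2-SVP to B3LYP/def2-SVP//B3LYP-D3(BJ)/def2-SVP raises the barrier, counted from the reactant at its lowest located minimum, by 4.8 kcal/mol. Next, in electronic energy in the gas phase, the change from B3LYP-D3(BJ)/def2-SVP to M06-2X/6-311+G(d,p)//B3LYP-D3(BJ)/def2-SVP raises the barrier, counted from the reactant at its lowest located minimum, by 3.0 kcal/mol. Then, in electronic energy in the gas phase, the change from B3LYP-D3(BJ)/def2-SVP to PBE0-D3(BJ)/def2-TZVP//B3LYP-D3(BJ)/def2-SVP moves the barrier, counted from the reactant at its lowest located minimum, by 0.5 kcal/mol: the two values count as about the same. Finally, in electronic energy in the gas phase, the change from B3LYP-D3(BJ)/def2-SVP to ωB97M-V/def2-TZVP//B3LYP-D3(BJ)/def2-SVP raises the barrier, counted from the reactant at its lowest located minimum, by 4.2 kcal/mol.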